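`O=[C:5]=[CH:4]Br.O=[N+]([O-])c1cccc([CH:2]=[O:6])c1>>O=[N+]([O-])c1cccc([C@H:2]2[C@H:4](Br)[C:5](=O)[O:6]2)c1`

`O=[C:5]=[CH:4]Br.FC(F)[CH:2]=[O:6]>>O=[C:5]1[C@H:4](Br)[C@@H:2](C(F)F)[O:6]1`

Each of the two reactions drawn here, read from left to right, is a [2+2] cycloaddition of a ketene with a carbonyl compound to a beta-lactone.

The single change between the two structures is the group on the aldehyde carbon C2: the 3-nitrophenyl member carries a 3-nitrophenyl group there, and the difluoromethyl member carries a difluoromethyl group. This varied group sits directly on an atom that gains a bond. In the 3-nitrophenyl member, a ring carbon of the benzene ring is bonded to C2, and the nitro group stands meta to that carbon, further off from the reacting atoms. In the difluoromethyl member, C2 is bonded to a carbon that bears two fluorines and one hydrogen. The other molecule is the same in both reactions: bromoketene, whose central carbon C5 is doubly bonded to its own oxygen and to C4, and whose C4 bears bromine and hydrogen. In each aldehyde, C2 bears a hydrogen and is doubly bonded to O6. Two bonds form in each reaction, C4-C2 and C5-O6, and none breaks as drawn. C4-C5 drops to a single bond, and C2-O6 drops to a single bond. C5 keeps its double bond to the oxygen of the ketene. Each product contains a four-membered ring of three carbons and one oxygen. In that ring, C4 bears the bromine and C2 bears the varied group, and both carbons are drawn with a defined configuration.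

Both levels use one set of geometries, optimised at B3LYP-D3(BJ)/def2-SVP; either member's barrier starts from the separated molecules; the kind of energy and the medium stay the same throughout: electronic energy, in the gas phase; gaps of 1.0 kcal/mol or less are left uncalled. The 3-nitrophenyl member's barrier stands at 18.9 kcal/mol and the difluoromethyl member's at 18.3 kcal/mol at M06-2X/def2-TZVP: the two lie 0.6 kcal/mol apart, too close to call. At ωB97M-V/def2-TZVP the calculation gives 18.7 kcal/mol for the 3-nitrophenyl member and 17.3 kcal/mol for the difluoromethyl member: the two lie 1.4 kcal/mol apart, and the difluoromethyl member has the lower barrier. From M06-2X/def2-TZVP to ωB97M-V/def2-TZVP the 3-nitrophenyl member's barrier moves by -0.2 kcal/mol and the difluoromethyl member's by -1.0 kcal/mol; with its sign, as the difluoromethyl member's barrier less the 3-nitrophenyl member's, the gap reads -0.6 kcal/mol and then -1.4 kcal/mol: a move of 0.8 kcal/mol. For the 461 pairs counted in this class, which 357 reactions make up, 1.0 kcal/mol is the median size of a barrier's move and 0.2 kcal/mol that of a gap's; eight of ten gaps move by 0.6 kcal/mol or less; of the 335 pairs whose gap is called at M06-2X/def2-TZVP, the order at ωB97M-V/def2-TZVP is the same in 322, the reverse in none and too close to call in 13; the count takes in this pair too. For a further pair of this class, the gap at M06-2X/def2-TZVP stands for the gap at ωB97M-V/def2-TZVP, give or take 0.6 kcal/mol in eight cases of ten; a barrier by itself moves by 1.0 kcal/mol in the median, at least twice as far as a gap (0.2 kcal/mol); what is counted is what the change of level does to a pair's gap, not the error of either level. The gap of this pair moves by 0.8 kcal/mol, which lies beyond the 0.6 kcal/mol that covers eight cases of ten; at M06-2X/def2-TZVP the two are too close to call; at ωB97M-V/def2-TZVP the difluoromethyl member has the lower barrier.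

How often such an estimate holds was counted on some computed cases of the class; for further cases it may hold less often.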